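`C[C:5]1(C)[S:7][CH:8]=[CH:2][CH:1]=[C:6]1c1cccc(Cl)c1`

Two methyl groups sit on C5, and its ring neighbour C6 carries a phenyl ring with chlorine in the meta position, in the reaction `C[C:5]1(C)[S:7][CH:8]=[CH:2][CH:1]=[C:6]1c1cccc(Cl)c1>>C[C:5](C)=[C:6](c1cccc(Cl)c1)/[CH:1]=[CH:2]\[CH:8]=[S:7]`. The step drawn here, read from left to right, is a six-electron ring opening of a 2H-thiopyran, in which the bond from sulfur to the saturated ring carbon breaks, to an open-chain thiocarbonyl compound with a cis middle double bond.

What does the reactant hold at its reacting atoms? In `C[C:5]1(C)[S:7][CH:8]=[CH:2][CH:1]=[C:6]1c1cccc(Cl)c1` the six-membered ring consists of five carbons and one sulfur. S7 is bonded to C5 and C8 and bears no further group. C5 is the saturated ring carbon: its four bonds go to S7, to C6 and to the two methyl carbons, and it carries no hydrogen. C6 carries no hydrogen either, while C1, C2 and C8 each carry one. The ring double bonds are C6-C1 and C2-C8, and the single bond C1-C2 stands between them.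

Which bonds change? One bond is drawn as breaking, S7-C5, and none as forming. C5-C6 rises to a double bond. C6-C1 drops to a single bond. C1-C2 rises to a double bond. C2-C8 drops to a single bond. S7-C8 rises to a double bond.

What is new in the product? In `C[C:5](C)=[C:6](/[CH:1]=[CH:2]\[CH:8]=[S:7])c1cccc(Cl)c1` the six-membered sulfur ring is open. S7 is a terminal atom, bonded to C8 alone. C8, with its one hydrogen, is the thiocarbonyl carbon. C5 is a double-bond carbon at the other end of the chain, bearing its two methyl groups.

The two barriers told here count from the reactant at its lowest located minimum; in this class one molecule passes through the saddle point; all at B3LYP-D3(BJ)/def2-SVP, geometries and harmonic frequencies too, as an ideal gas at 298.15 K and 1 atm. Three terms lead from the electronic barrier to the free energy of activation: zero-point energy, thermal enthalpy, and minus the temperature times the entropy, each as a change. In free energy the barrier of this step reads 21.3 kcal/mol, in electronic energy 22.7 kcal/mol: they differ by the correction, -1.4 kcal/mol. One molecule keeps its translation and nearly all its rotation: the entropy term alone comes to -0.2 kcal/mol. Over 53 counted steps of the class: a median correction of -1.6 kcal/mol, -2.2 kcal/mol to -1.4 kcal/mol for four in five; this step's correction lies at the upper end of that range. With only the electronic barrier of a further step in hand: take off 1.6 kcal/mol, keep 0.6 kcal/mol as margin; at least four of five counted steps lay inside. 22.7 kcal/mol less 1.6 kcal/mol leaves 21.1 kcal/mol; computed: 21.3 kcal/mol; the gap, 0.2 kcal/mol, lies inside the margin. With the geometries unchanged, a better level, ωB97M-V/def2-TZVP, gives this step an electronic barrier of 30.8 kcal/mol.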